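`CC(C)(C)[C@@H:1](C)[C:9](=O)[CH:7]=[N+:5]=[N-:6]`

C1-C7 has to form, and C1-C9 and C7-N5 have to break, across `CC(C)(C)[C@@H:1](C)[C:9](=O)[CH:7]=[N+:5]=[N-:6]>>CC(C)(C)[C@@H:1](C)[CH:7]=[C:9]=O.[N:5]#[N:6]`. As drawn, from left to right, this step is a Wolff rearrangement. The starting material `C[C@@H:1]([C:9](=O)[CH:7]=[N+:5]=[N-:6])C(C)(C)C` is a diazoketone. C9 is its carbonyl carbon, bonded to the oxygen, to C1 and to C7. C7 carries one hydrogen and the diazo group, with N5 bonded to C7 and N6 at the outer end; N5 bears the formal plus charge and N6 the formal minus charge. C1 is a stereocentre that carries one hydrogen, a methyl group and a tert-butyl group, and its fourth bond goes to C9. C1-C9 breaks and C1-C7 forms, which moves C1 from the carbonyl carbon onto the diazo carbon. C7-N5 breaks as well, N5-N6 rises to a triple bond, and N5 and N6 leave as a neutral nitrogen molecule, `N#N`. New in the product `C[C@@H:1]([CH:7]=[C:9]=O)C(C)(C)C` is a ketene unit: C9-C7 rises to a double bond, C9 now bears the oxygen and C7 and nothing else, and C7 bears one hydrogen and C1. Counted from the reactant at its lowest located minimum: electronic energies, gas phase, geometries from B3LYP-D3(BJ)/def2-SVP throughout. This step's barrier reads 42.8 kcal/mol at B3LYP/def2-SVP and 42.9 kcal/mol at B3LYP-D3(BJ)/def2-SVP, a move by +0.1 kcal/mol. Eight of ten of the 107 steps of its class computed alike show a move between -0.8 kcal/mol and +0.7 kcal/mol, with a median of 0.0 kcal/mol: this step lies inside that span. A small median move, 0.0 kcal/mol: what counts on a next step of this class computed alike is the allowance, 0.8 kcal/mol around the barrier at B3LYP/def2-SVP with the median added: it held in eight of ten or more of these steps. Taken as it is, this step's barrier at B3LYP/def2-SVP misses the one at B3LYP-D3(BJ)/def2-SVP by 0.1 kcal/mol; the sum with the median, 42.8 kcal/mol, is 0.1 kcal/mol off, within the allowance. The 107 steps counted include this step. On the same geometries the more reliable ωB97M-V/def2-TZVP gives this step a barrier of 33.0 kcal/mol.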